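`N#[C:1]/[C:3](=C\c1coc(-c2cc(Cl)ccc2Cl)c1)[C:8](=[O:4])[NH:7][c:5]1c2cccnc2cc[cH:2]1`

Watch the bond C8-N7 in this molecule: `N#[C:1]/[C:3](=C\c1coc(-c2cc(Cl)ccc2Cl)c1)[C:8](=[O:4])[NH:7][c:5]1c2cccnc2cc[cH:2]1`. The motion is a rotation about the carbon-nitrogen bond of an N-aryl amide. On one side of the bond stands C8, with O4 and C3, and C3 carries the cyano group and the alkene that leads on to the furan ring and its dichlorophenyl group. On the other side stands N7, with H7 and C5, a carbon of the quinoline ring. Which groups trade places? In the form it leaves C5 stands on the side of O4, and in the form it reaches H7 does. Geometries and energies were computed with OrbMol v2, a neural network potential.

The forecaster began with the drawing, where C5 lay beside O4 and H7 pointed toward the acyl side, the usual extended arrangement of a secondary amide, and saw that the motion pushed the quinoline ring against C3. The form it reaches looked less stable to the forecaster, for the fused ring crowded the cyano and alkene substituents and had to twist further out of the amide plane. That form also gave up the alignment of the carbonyl and nitrogen-hydrogen dipoles and the weak contact between H7 and the cyano group, though an aromatic amide paid less for this swap because its ring could turn edge-on. The barrier, the forecaster reasoned, came from breaking the donation of the nitrogen lone pair into the carbonyl, with a plain secondary amide as the yardstick. The aryl group and the conjugated acyl group each weakened that donation somewhat, while the electron-withdrawing cyano group pushed the other way. The neighbouring fused ring hindered planarity in the form it leaves, and at the transition state the freed lone pair could spread partly into the ring, which led the forecaster to place the barrier a little under the yardstick. At the transition state the axis was to lose its partial double-bond character and stretch toward a single bond.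

Now for the calculation. The potential was trained to reproduce ωB97M-V/def2-TZVPD. What does the climb cost? Barriers are measured from the first minimum and given as gas-phase electronic energy. The path demands a climb of 17.8 kcal/mol to the saddle point. Only one starting conformer was followed. The guess for the barrier, 16.0 kcal/mol, lay 1.8 kcal/mol too low. You also face a return barrier of 14.1 kcal/mol. Where does the path end? The second minimum sits 3.7 kcal/mol above the first. The forecast of 5.0 kcal/mol for end minus start was 1.3 kcal/mol too high.

What happens to the axis? C8-N7 is 1.36 Å in the form it leaves, 1.43 Å at the transition state and 1.37 Å in the form it reaches. The forecast of 1.43 Å for the axis at the saddle point met the computed value. And the carbonyl? At the transition state C8-O4 comes to 1.20 Å; it is 1.21 Å in the form it leaves and 1.21 Å in the form it reaches. How do the groups on N7 travel? The dihedral angle O4-C8-N7-H7 reads 72° at the transition state, against about 180° in the form it leaves and about 0° in the form it reaches. The torsion angle O4-C8-N7-C5 is about 0° in the form it leaves, -62° at the transition state and about -155° in the form it reaches. At the transition state both groups on N7 lean toward O4, one on each face of the carbonyl plane. What of the shape at N7? In the form it leaves the sum of the three bond angles at N7 is 360°, at the transition state about 345°, in the form it reaches 356°. A second saddle point, with the pyramid at nitrogen inverted, was not sought. Does anything else move? A turn about N7-C5 comes with the motion. In the form it leaves the tilt about N7-C5, counted from flat, is about 20°, at the transition state about 15°, in the form it reaches about 50°. The twist about C3-C8 (zero when flat) is about 0° in the form it leaves, about 0° at the transition state and about 25° in the form it reaches.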